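`[CH:7]#[N+:2][O-:5].CC(C)N(C)[C:3]#[N:9]>>CC(C)N(C)[c:3]1[o:5][n:2][cH:7][n:9]1`

`Cl[C:7]#[N+:2][O-:5].CC(C)N(C)[C:3]#[N:9]>>CC(C)N(C)[c:3]1[o:5][n:2][c:7](Cl)[n:9]1`

As drawn, from left to right, either reaction is a 1,3-dipolar cycloaddition of a nitrile oxide to a cyano group.

The single change between the two structures is the group on C7: the hydrogen member has a hydrogen atom there, the chloro member a chlorine atom. In each nitrile oxide, C7 is triply bonded to N2, and N2, with a formal positive charge, carries O5, with a formal negative charge. The partner is identical in the two reactions: a cyano group, C3 triply bonded to N9, with C3 attached to an amine nitrogen that bears a methyl group and an isopropyl group. Two bonds form in each reaction, C7-N9 and O5-C3, and none breaks as drawn. C7-N2 and N9-C3, triple in the reactants, are drawn as ring bonds in the products. The changed group stands directly on C7, an atom of the new bond C7-N9. Each product is an oxadiazole, a five-membered ring running through O5, N2, C7, N9 and C3, with the amine nitrogen on C3 and the varied group still on C7.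

The barriers are told in electronic energy, in the gas phase; both members' barriers are counted from the separated molecules; each structure is the one optimised at B3LYP-D3(BJ)/def2-SVP, whatever the level of its energy; gaps of 1.0 kcal/mol or less are left uncalled. At B3LYP-D3(BJ)/def2-SVP one finds a barrier of 10.4 kcal/mol for the hydrogen member and of 5.2 kcal/mol for the chloro member; between the two lies a gap of 5.2 kcal/mol, the chloro member being the lower. The hydrogen member comes to a barrier of 14.8 kcal/mol at ωB97M-V/def2-TZVP, the chloro member to one of 9.4 kcal/mol, a gap of 5.4 kcal/mol with the chloro member as the lower. Set against B3LYP-D3(BJ)/def2-SVP, ωB97M-V/def2-TZVP moves the hydrogen member's barrier by +4.4 kcal/mol and the chloro member's by +4.2 kcal/mol: the gap (the chloro member's barrier less the hydrogen member's) goes from -5.2 kcal/mol to -5.4 kcal/mol and so moves by 0.2 kcal/mol. Across 60 counted pairs of 45 reactions in this class, a gap moves by 0.3 kcal/mol in the median where a barrier moves by 3.9 kcal/mol (sizes alone), and by 0.6 kcal/mol or less in eight pairs of ten; 44 of the pairs have a gap that is called at B3LYP-D3(BJ)/def2-SVP: at ωB97M-V/def2-TZVP the order is kept in 40 of these, turned round in none and too close to call in 4; the count holds this pair too. Turning to a further pair of the class, the gap at B3LYP-D3(BJ)/def2-SVP carries over to ωB97M-V/def2-TZVP as it is, within 0.6 kcal/mol in eight cases of ten; against a gap's 0.3 kcal/mol, a barrier's own median move is 3.9 kcal/mol: twice as much or more; how true either level is lies outside these numbers. This pair's own move of the gap, 0.2 kcal/mol, lies within the 0.6 kcal/mol of eight in ten; the order of the two holds, with the chloro member the lower at B3LYP-D3(BJ)/def2-SVP as at ωB97M-V/def2-TZVP.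

How often such an estimate holds was counted on some computed cases of the class; for further cases it may hold less often.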